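In the reaction `C[C:9]1(C)[CH:7]=[C:1](c2ccoc2)[CH:8]=[CH:5][S:4]1>>C[C:9](C)=[CH:7]/[C:1](c1ccoc1)=[CH:8]\[CH:5]=[S:4]`, the bond to break is S4-C9, and the double bonds to make are S4-C5, C9-C7 and C1-C8. The step drawn here, read from left to right, is a six-electron ring opening of a 2H-thiopyran, in which the bond from sulfur to the saturated ring carbon breaks, to an open-chain thiocarbonyl compound with a cis middle double bond.

On the left stands `C[C:9]1(C)[CH:7]=[C:1](c2ccoc2)[CH:8]=[CH:5][S:4]1`, a six-membered ring of one sulfur and five carbons. S4 is singly bonded to C5 and to C9. C9 is the saturated ring carbon and carries two methyl groups. C5, C7 and C8 each carry one hydrogen. The ring holds two carbon-carbon double bonds, C7-C1 and C8-C5. C1 carries a furan ring, joined through a furan carbon that is not bonded to the furan oxygen.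

On the right stands `C[C:9](C)=[CH:7]/[C:1](=[CH:8]\[CH:5]=[S:4])c1ccoc1`, an open chain with the furan ring as its one ring. S4 is the tip of the chain, bonded to C5 alone, and C5 bears one hydrogen at this thiocarbonyl end. The far end of the chain is C9, an alkene carbon with its two methyl groups. C7-C1 drops to a single bond, as does C8-C5. C1 is now a chain carbon, bearing the furan ring. Neither molecule has a formal charge on any atom.

By reaction energy is meant the difference between the reactant and the product, each at its lowest located minimum; electronic energies in the gas phase are used throughout; only the level of the energy changes: the geometries are those of B3LYP-D3(BJ)/def2-SVP. For this step the calculation gives a reaction energy of 14.6 kcal/mol at M06-2X/def2-TZVP and of 16.3 kcal/mol at ωB97M-V/def2-TZVP: a shift of +1.7 kcal/mol. Within the class, over 290 counted steps, the median shift is +1.4 kcal/mol, with eight of ten between +0.8 kcal/mol and +1.7 kcal/mol; among those counted, this step lies at the upper end of that span. On a further step of the class, the reaction energy at ωB97M-V/def2-TZVP is estimated as the one at M06-2X/def2-TZVP plus 1.4 kcal/mol; the margin is 0.6 kcal/mol, that span's farthest reach from its median; the margin is on the shift between the two levels alone, not on how accurate either level is. For this step the rule yields 14.6 kcal/mol plus 1.4 kcal/mol, that is 16.0 kcal/mol; at ωB97M-V/def2-TZVP the calculation gives 16.3 kcal/mol; the difference, 0.3 kcal/mol, is inside the margin.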